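Two bonds form and two break in `Fc1ccccc1[CH2:1][OH:5].C1CC1[CH:7]=[O:3]>>Fc1ccccc1[CH:1]=[O:5].C1CC1[CH2:7][OH:3]`: H1-C7 and H5-O3 are the new bonds, while H1-C1 and O5-H5 are lost. H1 passes from C1 to C7, and H5 passes from O5 to O3. C1-O5 rises to a double bond and C7-O3 drops to a single bond. One partner carries a fluorine-bearing benzene ring, the other a three-membered ring. As drawn, from left to right, this step is an uncatalysed transfer of two hydrogens from an alcohol to a carbonyl group.

How high is the saddle point that lies between these structures? From where is that height counted, how does it stand at other levels of theory, and where does the step end?

The height comes first, and it needs a convention: what follows is electronic energy at ωB97M-V/def2-TZVP on geometries from B3LYP-D3(BJ)/def2-SVP in the gas phase, with each barrier counted from the separated molecules, wherever nothing else is named. The calculation gives the step a barrier of 27.5 kcal/mol above the separated molecules, in electronic energy at ωB97M-V/def2-TZVP//B3LYP-D3(BJ)/def2-SVP in the gas phase.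

Is the pair of separated molecules the one possible starting point? The two partners can also form a complex, and that minimum on the reactant side is a starting point of its own. From there the step has a barrier of 36.8 kcal/mol above the complex of the two partners, in electronic energy at ωB97M-V/def2-TZVP//B3LYP-D3(BJ)/def2-SVP in the gas phase. How far apart do the two zeros lie? Counted from the complex of the two partners the barrier in electronic energy at B3LYP-D3(BJ)/def2-SVP in the gas phase is 12.3 kcal/mol higher than counted from the separated molecules. One caution: in a basis of this size each partner borrows the other's basis functions once the two are close, which lowers the complex and the transition state by a few kcal/mol against the separated molecules (basis-set superposition).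

What becomes of the height when the structures stay and the method changes? Keeping the structures of the saddle point and of the minima on both sides as B3LYP-D3(BJ)/def2-SVP gave them, the barrier in electronic energy above the separated molecules in the gas phase is 18.5 kcal/mol at B3LYP-D3(BJ)/def2-SVP, 21.5 kcal/mol at B3LYP-D3(BJ)/6-31G(d), 26.8 kcal/mol at M06-2X/6-311+G(d,p), 25.8 kcal/mol at M06-2X/6-31G(d) and 27.5 kcal/mol at ωB97M-V/def2-TZVP.

Each of these entries has its own shift against the level of the geometries. For a change of basis set alone, from B3LYP-D3(BJ)/def2-SVP to B3LYP-D3(BJ)/6-31G(d)//B3LYP-D3(BJ)/def2-SVP the barrier, counted from the separated molecules, rises by 3.0 kcal/mol; both barriers are in electronic energy in the gas phase. With the functional changed as well, from B3LYP-D3(BJ)/def2-SVP to M06-2X/6-31G(d)//B3LYP-D3(BJ)/def2-SVP the barrier, counted from the separated molecules, rises by 7.3 kcal/mol; both barriers are in electronic energy in the gas phase. The third shift keeps that functional and has another basis set: from B3LYP-D3(BJ)/def2-SVP to M06-2X/6-311+G(d,p)//B3LYP-D3(BJ)/def2-SVP the barrier, counted from the separated molecules, rises by 8.3 kcal/mol; both barriers are in electronic energy in the gas phase.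

What does a surrounding medium do to the count from the separated molecules? For the polar solvent of the two, at B3LYP-D3(BJ)/def2-SVP, in electronic energy, a conductor-like polarizable continuum model of acetonitrile in place of the gas phase raises the barrier, counted from the separated molecules, by 2.2 kcal/mol. With its second model, at B3LYP-D3(BJ)/def2-SVP, in electronic energy, the SMD (solvation model based on density) continuum model of acetonitrile in place of the gas phase raises the barrier, counted from the separated molecules, by 1.5 kcal/mol. In the other solvent, at B3LYP-D3(BJ)/def2-SVP, in electronic energy, a conductor-like polarizable continuum model of toluene in place of the gas phase raises the barrier, counted from the separated molecules, by 1.3 kcal/mol. Its second model completes the set: at B3LYP-D3(BJ)/def2-SVP, in electronic energy, the SMD (solvation model based on density) continuum model of toluene in place of the gas phase raises the barrier, counted from the separated molecules, by 1.2 kcal/mol.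

Where does the step lead? The step has a reaction energy of 4.0 kcal/mol between the minima at the two ends of the path, in electronic energy at B3LYP-D3(BJ)/def2-SVP in the gas phase. The path closes on a reaction energy of 5.0 kcal/mol between the minima at the two ends of the path, in electronic energy at ωB97M-V/def2-TZVP//B3LYP-D3(BJ)/def2-SVP in the gas phase.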